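`CC(=O)[C:4](C)=[N+:2]=[N-:6].C[C:3](C)=[N:7]C(F)(F)F`

Which number is the barrier of this step, when one saddle point seems to carry several?

Five atoms make up the ring in which the bonds change: C4, N2, N6, N7 and C3. Let us read the step from its structures: `CC(=O)[C:4](C)=[N+:2]=[N-:6].C[C:3](C)=[N:7]C(F)(F)F>>CC(=O)[C@@:4]1(C)[N:2]=[N:6][N:7](C(F)(F)F)[C:3]1(C)C`. As drawn, from left to right, this step is a 1,3-dipolar cycloaddition of a diazo compound to an imine. Two bonds form, C4-C3 and N6-N7, and they close that ring. C4-N2 drops to a single bond, and so does C3-N7. C4 carries a methyl group and a carbonyl group, C3 carries two methyl groups, and N7 carries the trifluoromethyl group.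

Now to your question. How high is the saddle point, in which kind of energy, and counted from where? We need a convention before any figure can mean something. The level is ωB97M-V/def2-TZVP//B3LYP-D3(BJ)/def2-SVP in the gas phase, the energies are given in electronic energy and a barrier is counted from the separated molecules, unless something else is named. On that convention the step has a 20.6 kcal/mol barrier above the separated molecules, in electronic energy at ωB97M-V/def2-TZVP//B3LYP-D3(BJ)/def2-SVP in the gas phase.

Let us walk through the kinds of energy one at a time. With zero-point energy the step has a 22.4 kcal/mol barrier above the separated molecules, in electronic energy with zero-point energy at ωB97M-V/def2-TZVP//B3LYP-D3(BJ)/def2-SVP in the gas phase. Enthalpy comes next, with a 21.2 kcal/mol barrier above the separated molecules, in enthalpy at ωB97M-V/def2-TZVP//B3LYP-D3(BJ)/def2-SVP in the gas phase. Free energy brings a 37.9 kcal/mol barrier above the separated molecules, in free energy (harmonic, 1 atm) at ωB97M-V/def2-TZVP//B3LYP-D3(BJ)/def2-SVP in the gas phase. A different treatment of the low modes gives a 37.9 kcal/mol barrier above the separated molecules, in free energy (low modes after Grimme, 1 atm) at ωB97M-V/def2-TZVP//B3LYP-D3(BJ)/def2-SVP in the gas phase.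

One more choice remains. For a dissolved species, the standard state is the fixed reference concentration at which its free energy is quoted. Changing the standard state brings a 36.0 kcal/mol barrier above the separated molecules, in free energy (harmonic, 1 M) at ωB97M-V/def2-TZVP//B3LYP-D3(BJ)/def2-SVP in the gas phase. With the low modes treated as before, the calculation arrives at a 36.0 kcal/mol barrier above the separated molecules, in free energy (low modes after Grimme, 1 M) at ωB97M-V/def2-TZVP//B3LYP-D3(BJ)/def2-SVP in the gas phase.

Up to here, every count began at the separated molecules. The two partners also form a complex, and that is a starting point of its own. Counted from there, the step has a 29.3 kcal/mol barrier above the complex of the two partners, in electronic energy at ωB97M-V/def2-TZVP//B3LYP-D3(BJ)/def2-SVP in the gas phase. The free energy on this zero comes to a 32.8 kcal/mol barrier above the complex of the two partners, in free energy (low modes after Grimme, 1 atm) at ωB97M-V/def2-TZVP//B3LYP-D3(BJ)/def2-SVP in the gas phase.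

How far apart do the two zeros lie? Counted from the complex of the two partners the barrier in electronic energy at B3LYP-D3(BJ)/def2-SVP in the gas phase is 11.9 kcal/mol higher than counted from the separated molecules. The depth of the complex is no sharp number here: in a double-zeta basis close partners borrow each other's basis functions, and that lowers both the complex and the transition state by a few kcal/mol against the separated molecules.

And where does the step lead? The path shows a 1.4 kcal/mol reaction energy between the minima at the two ends of the path, in electronic energy at B3LYP-D3(BJ)/def2-SVP in the gas phase. The step has a -5.0 kcal/mol reaction energy between the minima at the two ends of the path, in electronic energy at ωB97M-V/def2-TZVP//B3LYP-D3(BJ)/def2-SVP in the gas phase.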